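The (methoxycarbonyl)methyl member: `[BH3-:3][NH3+:4].COC(=O)C[C@@H](C)[CH:5]=[O:2]>>[BH2:3][NH2:4].COC(=O)C[C@@H](C)[CH2:5][OH:2]`. The 4-bromophenyl member: `[BH3-:3][NH3+:4].C[C@H](c1ccc(Br)cc1)[CH:5]=[O:2]>>[BH2:3][NH2:4].C[C@H](c1ccc(Br)cc1)[CH2:5][OH:2]`.

The two reactions shown share their class: either one, taken from left to right as drawn, is a transfer of two hydrogens from an amine borane to a carbonyl group.

Same in both: the left-hand side pairs the amine borane, with H3 on B3 and H4 on N4, with an aldehyde, its carbon C5 double-bonded to O2. As drawn, B3 carries a negative formal charge and N4 a positive one. The right-hand side has a neutral boron-nitrogen molecule, B3 and N4 still bonded to each other, and a primary alcohol. Two bonds are new on the right: H3-C5 and H4-O2. Two are gone: B3-H3 and H4-N4. C5-O2 drops to a single bond. The formal charges on B3 and N4 are gone as well.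

The changed group sits on the carbon next to C5, and that carbon also bears a methyl group and a hydrogen. So the group is on no atom whose bonds change, and it holds this place on both sides. In the (methoxycarbonyl)methyl member, that carbon carries a methylene end, which leads on to the ester group. In the 4-bromophenyl member, that carbon is bonded directly to the ring, which bears the bromine.

For both members the reaction energy is taken between the separate, relaxed molecules of the two sides, right-hand side less left-hand side; the same structures, those optimised at B3LYP-D3(BJ)/def2-SVP, are used at both levels; what is compared throughout is the electronic reaction energy in the gas phase; which member has the lower, that is the more negative, reaction energy is said only for differences above 1.0 kcal/mol.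

For the reaction energy at B3LYP/def2-SVP the calculation returns -23.4 kcal/mol for the (methoxycarbonyl)methyl member and -21.9 kcal/mol for the 4-bromophenyl member: a difference of 1.5 kcal/mol, and the (methoxycarbonyl)methyl member lies lower.

The (methoxycarbonyl)methyl member's reaction energy at B3LYP-D3(BJ)/def2-SVP amounts to -24.4 kcal/mol, the 4-bromophenyl member's to -22.6 kcal/mol, so that the (methoxycarbonyl)methyl member lies 1.8 kcal/mol lower.

The 4-bromophenyl member's reaction energy less the (methoxycarbonyl)methyl member's equals the energy of an exchange on paper, in which the 4-bromophenyl member's reaction runs forwards and the (methoxycarbonyl)methyl member's backwards.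

As the level changes, the (methoxycarbonyl)methyl member's reaction energy shifts by -1.0 kcal/mol, the 4-bromophenyl member's by -0.7 kcal/mol; the difference was +1.5 kcal/mol and becomes +1.8 kcal/mol: a change of 0.3 kcal/mol.

From 249 reactions of this class 271 pairs were formed and counted: signs aside, the median is 0.5 kcal/mol for a reaction energy's shift and 0.3 kcal/mol for a difference's change, and 0.6 kcal/mol bounds the change in eight pairs out of ten; 202 pairs can be ranked at B3LYP/def2-SVP, and at B3LYP-D3(BJ)/def2-SVP the ranking is unchanged in 187, reversed in none and lost, as too close, in 15; this pair is part of that count.

For one more pair from the class, take the difference as it stands at B3LYP/def2-SVP and use that value at B3LYP-D3(BJ)/def2-SVP: eight pairs out of ten stay within 0.6 kcal/mol; the ranking is kept in 187 of 202 ranked pairs; the 0.3 kcal/mol of a difference compares with 0.5 kcal/mol for a reaction energy on its own: larger, though not double; the 0.6 kcal/mol reflects how the differences scatter, not how accurate either level is.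

Carried over unchanged, this pair's difference would be off by 0.3 kcal/mol, within the 0.6 kcal/mol allowed; and the (methoxycarbonyl)methyl member keeps the lower reaction energy from B3LYP/def2-SVP to B3LYP-D3(BJ)/def2-SVP.

How often such an estimate holds was counted on some computed cases of the class; for further cases it may hold less often.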